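Bonds to make in `C[N-:8][N+:5]#[C:9]C(F)(F)F.C/[CH:7]=[CH:6]/C=O>>C[N:8]1[N:5]=[C:9](C(F)(F)F)[C@@H:6](C=O)[C@@H:7]1C`: C9-C6 and N8-C7; bonds that give up one order: the triple bond C9-N5 and the double bond C6-C7. As drawn, from left to right, this step is a 1,3-dipolar cycloaddition of a nitrile imine to an alkene.

Left-hand molecule first. It is a chain running from a methyl group through N8, N5 and C9 to a trifluoromethyl group. N8 carries the methyl group and the formal negative charge. N5 carries the formal positive charge and has no substituent of its own: it stands between N8 and C9, single-bonded to N8 and triple-bonded to C9. C9 bears the trifluoromethyl group and is bonded to nothing else besides N5.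

The partner is crotonaldehyde, a chain of four carbons. Its double bond is C6-C7, drawn trans. C6 bears the aldehyde group and one hydrogen; C7 bears the methyl group and one hydrogen.

The two ends of the three-atom unit are C9 and N8. As drawn, C9 joins the aldehyde-bearing carbon C6, and N8 joins the methyl-bearing carbon C7. N8-N5 is drawn single on both sides of the arrow.

The product is neutral, with both formal charges gone, and holds a new five-membered ring of N8, N5, C9, C6 and C7. C9 is now double-bonded to N5 and still bears the trifluoromethyl group, and C6 and C7 are new stereocentres, each drawn with one configuration.

Both barriers are electronic energies in the gas phase, counted from the complex of the two partners, on geometries from B3LYP-D3(BJ)/def2-SVP. The two molecules first bind to a complex that lies 7.3 kcal/mol below them at B3LYP-D3(BJ)/def2-SVP; the saddle point lies above that complex and 0.5 kcal/mol below the separated molecules: hence the barriers here count from the complex. One caution: in a basis of this size each partner borrows the other's basis functions once the two are close, which lowers the complex and the transition state by a few kcal/mol against the separated molecules (basis-set superposition). This step's barrier reads 6.8 kcal/mol at B3LYP-D3(BJ)/def2-SVP and 8.1 kcal/mol at B3LYP-D3(BJ)/def2-TZVP, a move by +1.3 kcal/mol. Over 285 steps of the class, computed alike, that change has a median of +0.7 kcal/mol; its middle eight tenths run from +0.1 kcal/mol to +1.5 kcal/mol: this step lies inside that span. A next step of this class computed alike: its barrier at B3LYP-D3(BJ)/def2-SVP plus the class's median, give or take 0.8 kcal/mol, is what to expect at B3LYP-D3(BJ)/def2-TZVP: it held in eight of ten or more of these steps. For this step too the sum came within the allowance: 7.5 kcal/mol, 0.6 kcal/mol from its barrier at B3LYP-D3(BJ)/def2-TZVP; without the median added the miss is 1.3 kcal/mol; this step is one of the 285 steps counted.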